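`C/[CH:5]=[CH:7]/[CH:3]=[CH:2]\[C:8](Oc1ccccc1)=[C:4]=O`

A methyl group sits on C5 and a phenoxy group on C8 in the reaction as drawn: `C/[CH:5]=[CH:7]/[CH:3]=[CH:2]\[C:8](Oc1ccccc1)=[C:4]=O>>C[C@H:5]1[CH:7]=[CH:3][CH:2]=[C:8](Oc2ccccc2)[C:4]1=O`. The step drawn here, read from left to right, is a six-electron ring closure of a dienylketene to a cyclohexa-2,4-dienone.

What does each reacting atom carry in the reactant? C4 is the ketene carbon that holds the oxygen by a double bond, and C8 is its one carbon neighbour. C8 is the other ketene carbon: the phenoxy group is joined to it through its oxygen, and C2 is its third neighbour. C5 bears the methyl group and one hydrogen and is double-bonded to C7. C7, C3 and C2 each bear one hydrogen and no other group.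

How are these atoms strung together? Read from the methyl end, the chain runs C5, C7, C3, C2, C8, C4, with double bonds between C5 and C7, between C3 and C2, and between C8 and C4. The double bond between C3 and C2 is drawn cis, with C7 and C8 on the same side of it. The one between C5 and C7 is drawn trans, with the methyl group and C3 on opposite sides. C4 and C5 stand at the two ends of this chain, and these are the atoms that must meet.

Which bonds change? One bond forms, C4-C5, and it closes the ring. No bond breaks. C4-C8, C2-C3 and C7-C5 each drop to a single bond. C8-C2 and C3-C7 each rise to a double bond. Of the three carbon-carbon double bonds in the reactant chain, two stand in new places in the product, and the third has given way to the new single bond C4-C5.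

What does the product carry? It is `C[C@H:5]1[CH:7]=[CH:3][CH:2]=[C:8](Oc2ccccc2)[C:4]1=O`, with a six-membered ring of carbon atoms. The carbon-oxygen double bond stays on C4, which now has C5 and C8 as ring neighbours. C8 keeps the phenoxy group and holds a double bond to C2. C5 keeps the methyl group and its one hydrogen, has become a saturated ring carbon, and is drawn as a stereocentre. The second ring double bond lies between C3 and C7.

Counted from the minimum at the reactant end of the path, the energies are electronic, at B3LYP-D3(BJ)/def2-SVP in the gas phase; how far a bond has come is measured by the share made of its change in Wiberg bond order from end to end of the path. The barrier comes to 1.8 kcal/mol, the reaction energy to -36.3 kcal/mol. The saddle point has C4-C5 at 2.32 Å (bond order 0.21).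

19%: so far the forming bond has come at the saddle point; over 118 steps of the class, computed alike, the median is 27%, and the middle eight tenths run from 25% to 29%: this step lies under the lower end of that span. Of these steps the half with a reaction energy of -28.6 kcal/mol or under has its saddle points at a median of 26%, the other half at 28%: in this class the bonds have come less far at the saddle points of the more downhill steps; this step is of the more downhill half. Its class beside two others computed alike, in the order of their median reaction energies; each gives that median and the median of how far the bonds have come at the saddle points: an epoxidation of an alkene by a peracid (the Prilezhaev reaction), 176 steps: -53.6 kcal/mol, 27%; this step's class, 118 steps: -28.6 kcal/mol, 27%; a 1,3-dipolar cycloaddition of nitrous oxide to an alkene, 75 steps: +0.9 kcal/mol, 42%. A next step of this step's class has 2 points to allow for around the class's median: eight of ten or more of its steps keep within that; less far the more downhill that next step is. At the more reliable ωB97M-V/def2-TZVP the median reaction energy for the 1,3-dipolar cycloaddition of nitrous oxide to an alkene would be about -5 kcal/mol in place of +0.9 kcal/mol, so over half of the steps counted for it are downhill, not uphill.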